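`CO[C:4](=[O:6])[CH-:8][N+:9]#[C:7]c1ccc(F)cc1>>CO[c:4]1[o:6][c:7](-c2ccc(F)cc2)[n:9][cH:8]1`

`CO[C:4](=[O:6])[CH-:8][N+:9]#[C:7]C[Si](C)(C)C>>CO[c:4]1[o:6][c:7](C[Si](C)(C)C)[n:9][cH:8]1`

As drawn, from left to right, either reaction is a ring closure of a C-acyl nitrile ylide to an oxazole.

Both reactions share one skeleton: a methyl ester whose carbonyl carbon C4 carries the carbonyl oxygen O6 and a methoxy group and is joined to C8. C8 bears one hydrogen and the formal negative charge; it is bonded to N9, which bears the formal positive charge and is triple-bonded to C7. The new bond is C7-O6, and no bond breaks as drawn. C7-O6 closes a ring through C4, C8 and N9. In the same step C4-O6 drops to a single bond, C8-C4 rises to a double bond, and C7-N9 goes from the triple bond of the ylide to the double bond of the ring. The one group that is changed sits on C7, an atom that gains a bond. In the 4-fluorophenyl member, C7 carries a benzene ring through one ring carbon, with fluorine on the ring carbon opposite. In the (trimethylsilyl)methyl member, C7 carries a methylene group bonded to a silicon atom with three methyl groups. Each product is a neutral oxazole, a five-membered ring with one oxygen and one nitrogen. The methoxy group stays on C4, C8 keeps its hydrogen, and the changed group stays on C7.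

Each structure is the one optimised at B3LYP-D3(BJ)/def2-SVP, whatever the level of its energy; either member's barrier starts from the reactant at its lowest located minimum; every barrier below is an electronic energy in the gas phase; a gap is called only where it is larger than 1.0 kcal/mol.

The 4-fluorophenyl member comes to a barrier of 8.2 kcal/mol at B3LYP/def2-SVP, the (trimethylsilyl)methyl member to one of 10.4 kcal/mol; the 4-fluorophenyl member's is the lower by 2.2 kcal/mol.

The barriers at B3LYP-D3(BJ)/def2-SVP are 7.1 kcal/mol for the 4-fluorophenyl member and 9.6 kcal/mol for the (trimethylsilyl)methyl member: the 4-fluorophenyl member has the lower barrier, by 2.5 kcal/mol.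

From B3LYP/def2-SVP to B3LYP-D3(BJ)/def2-SVP the 4-fluorophenyl member's barrier moves by -1.1 kcal/mol and the (trimethylsilyl)methyl member's by -0.8 kcal/mol; the gap, the (trimethylsilyl)methyl member's barrier less the 4-fluorophenyl member's, goes from +2.2 kcal/mol to +2.5 kcal/mol: a move of 0.3 kcal/mol.

With 39 pairs of 40 reactions of this class counted, a barrier's move has a median size of 0.5 kcal/mol, a gap's move one of 0.2 kcal/mol, and eight of ten gaps move by no more than 0.4 kcal/mol; of the 16 pairs whose gap is called at B3LYP/def2-SVP, the order at B3LYP-D3(BJ)/def2-SVP is the same in 16, the reverse in none and too close to call in none; the count takes in this pair too.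

With a further pair of the class in view, carry the gap over from B3LYP/def2-SVP to B3LYP-D3(BJ)/def2-SVP unchanged and allow 0.4 kcal/mol, which covers eight cases of ten; a barrier by itself moves by 0.5 kcal/mol in the median, at least twice as far as a gap (0.2 kcal/mol); how true either level is lies outside these numbers.

For this pair the gap's move is 0.3 kcal/mol: within the 0.4 kcal/mol that covers eight cases of ten; the order of the two holds, with the 4-fluorophenyl member the lower at B3LYP/def2-SVP as at B3LYP-D3(BJ)/def2-SVP.

How often such an estimate holds was counted on some computed cases of the class; for further cases it may hold less often.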